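On seeing the structures, the forecaster thought of two events packed into one motion. Read from the drawing alone, the step joins `[H]/[N:2]=[CH:5]\N=C` and `C[N:8](C)[CH3:1]` into `C=N[CH:5]([NH:2][CH3:1])[N:8](C)C`. The bond N8-C5 forms, the bond C1-N2 forms, and the bond C1-N8 breaks. The methyl carbon C1 therefore passes from one nitrogen to another while the nitrogen that gives it up becomes attached to C5. For the names used below, partner A is `[H]/[N:2]=[CH:5]\N=C`, which bears N2 and C5, and partner B is `C[N:8](C)[CH3:1]`, which bears C1 and N8. At the transition state the reacting atoms form a ring of four atoms.

The forecaster reasoned that so small a ring would force the migrating methyl group into a bent arrangement, whereas a methyl group changing partners should prefer a linear one. It expected this bending to be costly. The forecaster judged N2 to be a weak nucleophile, since its lone pair was thought to lie in the plane of the imine and, mistakenly, to be conjugated with the second imine; such an in-plane lone pair is in fact orthogonal to the π system. The forecaster also pictured the attacking amine nitrogen as a poor partner for C5, and it reasoned that C5 should be only mildly electrophilic because of donation from its two nitrogen neighbours, a mistaken premise, since the doubly bonded N2 withdraws electron density from C5. From these points the forecaster concluded that the climb should be very demanding.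

On geometry, the forecaster expected a cramped and fairly symmetric ring. It reasoned that the methyl group should stand roughly midway between the two nitrogens, so that C1-N8 would be stretched well past its normal length. The forecaster thought the addition of the amine to C5 the easier of the two events, and it expected the ring to pull these two atoms toward each other, so that N8-C5 would be the more developed contact of the two. The forecaster assumed an overall reaction with no strong energetic bias in either direction, and it inferred that the transition state should lie near the middle of the path.

Turning to the calculation, the geometry comes before the energy. At its start the amine has a C1-N8 distance of 1.45 Å at the reactant end of the path. The optimised saddle point shows an N8-C5 distance of 1.49 Å at the transition state, to be set beside an N8-C5 distance of 1.45 Å at the product end of the path. For this contact, the blind forecast of 1.85 Å for N8-C5 at the transition state was 0.36 Å too long. The bond that carries the methyl group in the amine appears with a C1-N8 distance of 2.04 Å. The forecast of 2.10 Å for C1-N8 was 0.06 Å too long, which counts as a hit. The remaining contact of the ring has a C1-N2 distance of 2.26 Å.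

How far each bond has come is a question for bond orders, and a convention is needed: by bond order is meant the Wiberg bond order in the IAO basis, by charge the IAO charge, at B3LYP-D3(BJ)/def2-SVP. On that scale, N8-C5 stands at 91% of its change in bond order at the transition state. For the two bonds to the methyl carbon, C1-N8 stands at 56% of its change in bond order, and C1-N2 stands at 43% of its change in bond order. Over the whole set, the three forming and breaking bonds have made 63% of their change in bond order on average. As to the place of the saddle point on the path, the blind forecast that the transition state would be central does not hold: this is a late transition state.

The energies need their own convention: what follows is electronic energy at M06-2X/def2-TZVP on geometries from B3LYP-D3(BJ)/def2-SVP in the gas phase wherever nothing else is named, with each barrier counted from the separated molecules. A division of the cost between the two molecules is available at the geometry level, where the 59.1 kcal/mol of electronic energy to distort partner A, the 58.8 kcal/mol of electronic energy to distort partner B and the electronic interaction energy of -49.2 kcal/mol between them add up to the barrier of 68.7 kcal/mol in electronic energy above the separated molecules at B3LYP-D3(BJ)/def2-SVP in the gas phase. The calculation then gives a 72.9 kcal/mol barrier in electronic energy above the separated molecules at M06-2X/def2-TZVP//B3LYP-D3(BJ)/def2-SVP in the gas phase. With respect to this height, the blind forecast of 45.0 kcal/mol for the barrier in electronic energy above the separated molecules at M06-2X/def2-TZVP//B3LYP-D3(BJ)/def2-SVP in the gas phase was 27.9 kcal/mol too low.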